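`C[C:5](=O)[O:3]/[CH:9]=[CH:4]\[C:2](c1ccccn1)=[O:7]>>C[C:5](=O)[O:7]/[C:2](c1ccccn1)=[CH:4]\[CH:9]=[O:3]`

`C[C:5](=O)[O:3]/[CH:9]=[CH:4]\[C:2](C1CCC1)=[O:7]>>C[C:5](=O)[O:7]/[C:2](C1CCC1)=[CH:4]\[CH:9]=[O:3]`

Each of the two reactions drawn here, read from left to right, is a 1,5-shift of an acyl group between the two oxygens of an enol ester of a 1,3-dicarbonyl compound.

One group differs between the two structures: the substituent on C2, a 2-pyridyl ring in the 2-pyridyl member and a cyclobutyl ring in the cyclobutyl member. The rest of the drawing is the same in both. Each starting molecule is built on a chain of three carbons, C2, C4 and C9. C2 is a ketone carbon, double-bonded to O7. C4 and C9 share a carbon-carbon double bond and each carries one hydrogen. C9 also carries O3, the oxygen of an acetate ester whose carbonyl carbon is C5. In both reactions the acetyl carbon C5 changes partner: O7-C5 forms and O3-C5 breaks. The chain rearranges with it: O7-C2 drops to a single bond, C2-C4 rises to a double bond, C4-C9 drops to a single bond and C9-O3 rises to a double bond. The changed group stays on C2 throughout, next to O7, the oxygen that takes the new bond. Each product is again an enol acetate, now with the ester oxygen O7 on C2, and C9 has become an aldehyde carbon with O3 as its oxygen.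

The two barriers have the same kind of zero: the reactant at its lowest located minimum; the geometries come from B3LYP-D3(BJ)/def2-SVP for both kinds of energy, the harmonic frequencies from the same level; every barrier below is computed at B3LYP-D3(BJ)/def2-SVP in the gas phase; at 1.0 kcal/mol or less a gap counts as too close to call; the free energies are for 298.15 K, each molecule taken as an ideal gas at 1 atm.

In electronic energy the calculation gives 14.4 kcal/mol for the 2-pyridyl member and 16.8 kcal/mol for the cyclobutyl member; between the two lies a gap of 2.4 kcal/mol, the 2-pyridyl member being the lower.

In free energy, the 2-pyridyl member has a barrier of 15.8 kcal/mol and the cyclobutyl member one of 17.5 kcal/mol: the 2-pyridyl member has the lower barrier, by 1.7 kcal/mol.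

The barriers move by +1.4 kcal/mol for the 2-pyridyl member and by +0.7 kcal/mol for the cyclobutyl member between electronic energy and free energy; taken as the cyclobutyl member's barrier less the 2-pyridyl member's, the gap is +2.4 kcal/mol in electronic energy and +1.7 kcal/mol in free energy, a move of 0.7 kcal/mol.

With 311 pairs of 235 reactions of this class counted, a gap moves by 0.4 kcal/mol in the median where a barrier moves by 0.6 kcal/mol (sizes alone), and by 0.7 kcal/mol or less in eight pairs of ten; where the gap is called in electronic energy, in 175 pairs, the order holds in free energy in 148, turns in none and is too close to call in 27; this pair is among those counted.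

Turning to a further pair of the class, the gap in electronic energy stands for the gap in free energy, give or take 0.7 kcal/mol in eight cases of ten; against a gap's 0.4 kcal/mol, a barrier's own median move is 0.6 kcal/mol: more, but not twice as much; these numbers leave aside how near the harmonic treatment comes to the truth.

The gap of this pair moves by 0.7 kcal/mol, which lies within the 0.7 kcal/mol that covers eight cases of ten; the pair's order holds: the 2-pyridyl member has the lower barrier in electronic energy and in free energy.

How often such an estimate holds was counted on some computed cases of the class; for further cases it may hold less often.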